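`C[C@@:4]1(c2ccc([N+](=O)[O-])cc2)[CH2:2][CH:8]=[N:6]1`

How long is C2-C4 at the saddle point, when this ring gives way? I begin with the drawing: `C[C@@:4]1(c2ccc([N+](=O)[O-])cc2)[CH2:2][CH:8]=[N:6]1>>C/[C:4](c1ccc([N+](=O)[O-])cc1)=[N:6]/[CH:8]=[CH2:2]`.

As drawn, from left to right, this step is a four-electron ring opening of a 1-azetine.

I read the ring atom by atom. It has four members: C4, C2, C8 and N6. C4 carries a methyl group and a phenyl ring with a nitro group in the para position. C2 is a methylene. C8 bears one hydrogen and is double-bonded to N6. N6 closes the ring by its single bond to C4. So both groups sit on C4, at one end of the bond that must go.

Now the product. It is an open chain, with a methylene end at C2. I compare the two sides bond by bond. C2-C4 breaks. No new bond forms between atoms that were apart. C2-C8 rises to a double bond. N6-C4 rises to a double bond. C8-N6 drops to a single bond.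

That leaves me with clear questions. How far has each of these four bonds moved at the saddle point? Does charge shift at either end of the breaking bond? How high is the climb? Where does the step end?

I fix my terms: by bond order is meant the Wiberg bond order in the IAO basis, by charge the IAO charge, at B3LYP-D3(BJ)/def2-SVP.

I take the breaking bond now. The ring has C2-C4 measuring 1.57 Å at the reactant end of the path. The saddle point has C2-C4 measuring 2.17 Å at the transition state, with a C2-C4 bond order of 0.50. C2-C4 has made 50% of its change in bond order.

What about the other three bonds? In the same structure I find a C2-C8 bond order of 1.31, an N6-C4 bond order of 1.26 and a C8-N6 bond order of 1.62. Along the path the bonds change in one stage. The transition state is central.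

Is this structure a true saddle point? The calculation has a single imaginary frequency of 595i cm-1.

Next, the charges at the two ends of the breaking bond. On the methylene carbon I find -0.29 e on C2 at the reactant end of the path, then -0.35 e on C2 at the transition state. On the carbon with the two groups I find 0.15 e on C4 at the reactant end of the path, then 0.20 e on C4 at the transition state.

Now the height. Unless something else is named, an energy here is an electronic energy at ωB97M-V/def2-TZVP on geometries from B3LYP-D3(BJ)/def2-SVP in the gas phase, and a barrier is counted from the reactant at its lowest located minimum. The climb comes out as a barrier of 37.5 kcal/mol in electronic energy above the reactant at its lowest located minimum at ωB97M-V/def2-TZVP//B3LYP-D3(BJ)/def2-SVP in the gas phase.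

One question remains, the end of the step. For the open chain I arrive at a reaction energy of -3.2 kcal/mol in electronic energy between the separate, relaxed molecules of the two sides at ωB97M-V/def2-TZVP//B3LYP-D3(BJ)/def2-SVP in the gas phase.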